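I look at the drawn structures: `O=C(S[C@@]12CC[C@@H]([OH:8])[C@@H]1C(=O)NC2=O)c1ccc(O)cc1.CN(C)c1cc[n+:7]([C:6](C)=O)cc1.CC(=O)[O-:4]>>C[C:6](=O)[O:8][C@@H]1CC[C@@]2(SC(=O)c3ccc(O)cc3)C(=O)NC(=O)[C@@H]12.CC(=O)[OH:4].CN(C)c1cc[n:7]cc1`. The substrate has two fused five-membered rings. One ring is all carbon, and the other is an imide. A sulfur on a ring-fusion carbon carries a hydroxybenzoyl group. The secondary hydroxyl group O8-H8 is on the carbon ring. The acetyl dimethylaminopyridinium has its acetyl carbon C6 bonded to the ring nitrogen N7, and N7 bears the formal positive charge. The acetate bears the formal negative charge on O4. On the product side I see an acetate ester at O8, acetic acid with the former H8 on O4, and a neutral pyridine. I commit to the bond changes. O8-C6 forms. H8-O4 forms. C6-N7 breaks. O8-H8 breaks.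

In kind, the step is an acyl transfer from an acyl pyridinium ion to an alcohol, with a carboxylate taking the proton.

Before any number, I take the blind forecast. The forecaster was given the drawings, the changing bonds, the method and what was asked, and no number. The forecaster reasoned that the acyl pyridinium would be a very strong acylating agent. It reasoned that acetate would be a strong base in the gas phase. It thought O8 should then be a good nucleophile. The forecaster expected charge neutralisation to help drive the step. Some cost should remain. The forecaster argued that the ion pair would have to reorganise, and that C6 would have to pyramidalise. The forecaster concluded that a barrier would remain.

For C6-N7 in the transition structure, the forecaster expected a stretched bond. It reasoned that N7 would leave while O8 arrived, and that a stable tetrahedral intermediate would be unlikely with so good a leaving group. For H8-O4, the forecaster expected the proton to lie nearer O4 than O8. It reasoned that the alcohol would have to become alkoxide-like for the attack, and that acetate would be very basic in the gas phase.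

Now I turn to the calculation. I fix the terms for energies. Gas-phase electronic energy is meant, measured from the minimum on the reactant side; at the start of the path the molecules lie together as a single complex. The energies and geometries were taken from a neural network potential named OrbMol v2. The potential imitates ωB97M-V/def2-TZVPD. The electronic energies were corrected by a small network trained on like steps at the potential's target DFT level.

How high is the saddle point? The computation gives an activation barrier of 9.9 kcal/mol. The blind guess of 10.0 kcal/mol for the barrier lay 0.1 kcal/mol too high. The step as drawn has a reaction energy of -13.5 kcal/mol from one end of the path to the other, where the products lie together as one complex. Only one starting arrangement and conformer of the partners was followed.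

Now the geometry, one bond after another. The bond orders are Wiberg values, computed with GFN2-xTB.

I take C6-N7 next. The optimised structures have a C6-N7 distance of 1.46 Å at the start of the path and C6-N7 at 1.54 Å at the saddle point. The guess of 1.75 Å for C6-N7 lay 0.21 Å too long. The same saddle point gives a bond order of 0.81 for C6-N7.

I commit to O8-C6 next. The calculation returns O8-C6 of length 1.91 Å in the transition structure and a bond order of 0.37 for O8-C6. Beside these stands O8-C6 at 1.36 Å at the path's end.

O8-H8 comes up now. I find O8-H8 at 1.01 Å in the path's first minimum and O8-H8 at 1.28 Å in the transition structure. Here I also find a bond order of 0.32 for O8-H8.

That leaves H8-O4. The computed structure shows a bond order of 0.51 for H8-O4 and H8-O4 at 1.15 Å at the saddle point. The guess of 1.12 Å for H8-O4 lay 0.03 Å too short. The electronic energies hold no zero-point energy, and a hydrogen moves in this step. The path ends with the pyridine off the carbon, and a shallow adduct in between cannot be ruled out at the reference level.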